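I start with what is drawn. The reactant is `C[c:9]1o[n:5][c:6](N)[c:8]1C`, a five-membered ring that holds one oxygen and one nitrogen side by side. C9 carries a methyl group and is bonded to the ring oxygen. N5 is bonded to that same oxygen. C6 bears the amino group. C8 bears the other methyl group and sits between C6 and C9.

The product is `C[C@:9]12O[N:5]1[C:6](N)=[C:8]2C`. I compare the two drawings. C9-N5 forms, across the ring. No bond breaks. C9, N5 and the oxygen now make a ring of three atoms. C9, N5, C6 and C8 make a ring of four atoms. C9 ends up with four single bonds. C9-C8 drops to a single bond. C6-C8 rises to a double bond. C6-N5 drops to a single bond.

What would one expect from this alone? The forecaster reasoned that the cost would be the lost delocalization of the ring plus the price of two small fused rings. It reasoned that the substituents would give no stabilizing push. A very high barrier was therefore expected. The forecaster thought the product would lie high above the reactant, so the transition state should look like the product. It pictured one bond closing with its rehybridization, so the path should pass through a single transition state.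

Now I need energies and bond orders, and I fix the conventions. For the energies, what follows is electronic energy at B3LYP-D3(BJ)/def2-SVP in the gas phase wherever nothing else is named, with each barrier counted from the minimum at the reactant end of the path. For the bonding, the bond orders are of Wiberg's kind, in the IAO basis and the charges are IAO charges.

I walk the path from the reactant end. I watch the gap between C9 and N5. The calculation gives a starting picture: at 4% of the stretch of the path in which the bonds change the electronic energy at B3LYP-D3(BJ)/def2-SVP in the gas phase is 88.7 kcal/mol above the minimum at the reactant end of the path, with C9-N5 at 1.95 Å (bond order 0.19).

Where is the top? The calculation places it plainly: the transition state lies at 23% of the stretch of the path in which the bonds change. On the position of the top: the blind forecast that the transition state would be late does not hold: judged by how far the bond changes have come, the transition state is early.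

How high is it? The calculation gives a barrier of 91.6 kcal/mol in electronic energy above the minimum at the reactant end of the path at B3LYP-D3(BJ)/def2-SVP in the gas phase. Beside it stands the second level, with a barrier of 88.7 kcal/mol in electronic energy above the minimum at the reactant end of the path at ωB97M-V/def2-TZVP//B3LYP-D3(BJ)/def2-SVP in the gas phase. On the height: the blind forecast of 58.0 kcal/mol for the barrier in electronic energy above the minimum at the reactant end of the path at B3LYP-D3(BJ)/def2-SVP in the gas phase came out 33.6 kcal/mol too low.

I move past the top and keep my eye on the new bond. The calculation says that C9-N5 reaches half of its change at 33% of the stretch of the path in which the bonds change. Next I look at the middle of the stretch, where at 50% of the stretch of the path in which the bonds change the electronic energy at B3LYP-D3(BJ)/def2-SVP in the gas phase is 88.0 kcal/mol above the minimum at the reactant end of the path, with C9-N5 at 1.75 Å (bond order 0.67).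

One question is left, the shape of the whole path. On that point, the blind forecast that the path would run in one stage holds: the path runs in one stage.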